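Look with me at this reaction the way the forecaster did: `C[C:3]#[N+:7][O-:2].COc1ccc(C[C:4]#[CH:1])cc1>>COc1ccc(C[c:4]2[c:3](C)[n:7][o:2][cH:1]2)cc1`. The forecaster thought of the two ends of one molecule reaching across the triple bond of the other to close a ring. As drawn, from left to right, this step is a 1,3-dipolar cycloaddition of a nitrile oxide to an alkyne. Partner A is `C[C:3]#[N+:7][O-:2]`, which bears O2, C3 and N7, and partner B is `[CH:1]#[C:4]Cc1ccc(OC)cc1`, which bears C1 and C4.

Now read the drawing with me. In partner A, C3 carries the methyl group and is triple-bonded to N7, and N7 carries O2. In partner B, C1 is the terminal carbon of the triple bond and still has its hydrogen, while C4 carries the benzyl group with the methoxy group on its ring. What must happen? Two bonds form, C3-C4 and O2-C1. The product has a five-membered ring with the methyl group and the benzyl group on neighbouring carbons.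

What would you make of that pairing if you saw only the structures? The forecaster reasoned that C3 landing on the benzyl-bearing C4 would be the less favourable orientation. It expected this path to carry the higher barrier of the two orientations. The forecaster argued that the methylene would insulate the methoxyphenyl ring from the triple bond. It reasoned that the climb from the complex of the two partners would add to the barrier.

And the lengths at the saddle point? The forecaster reasoned that the larger and softer carbon end of the dipole would form its bond ahead of the oxygen end. It expected the carbon-oxygen bond to be the longer of the two new bonds. The forecaster pictured both partners as still undistorted at the saddle point, with the new bonds partly developed. The forecaster judged the transition state to be central.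

Now you can turn to the calculation. How many stages does the path have? The path has a single stage. Take the carbon-carbon bond next. The finished ring has C3-C4 measuring 1.44 Å at the product end of the path, and the saddle point has C3-C4 measuring 2.25 Å at the transition state. The forecast of 2.25 Å for C3-C4 came out exactly right, which counts as a hit. Now the oxygen side, where the finished ring has O2-C1 measuring 1.34 Å at the product end of the path and the saddle point has O2-C1 measuring 2.26 Å at the transition state. The forecast of 2.40 Å for O2-C1 came out 0.14 Å too long, which counts as a hit.

The charges are IAO charges and the bond orders are of Wiberg's kind, in the IAO basis, at B3LYP-D3(BJ)/def2-SVP. With that settled, how far have the new bonds come? The saddle point carries C3-C4 with a bond order of 0.26 at the transition state and O2-C1 with a bond order of 0.23. Within the partners, you find N7-O2 with a bond order of 1.40, C3-N7 with a bond order of 2.13 and C4-C1 with a bond order of 2.59. C3-C4 has made 22% of its change in bond order, and O2-C1 has made 20% of its change in bond order. At the transition state, C3-C4 and O2-C1 are about equally far along, with a synchronicity of 0.94 at the transition state. The two forming bonds have made 21% of their change in bond order on average at the transition state. As for the place of the saddle point along the path, the blind forecast that the transition state would be central does not hold: the saddle point is early.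

Now for the energies. Energies are given in electronic energy at ωB97M-V/def2-TZVP//B3LYP-D3(BJ)/def2-SVP in the gas phase, unless something else is named, and a barrier is counted from the complex of the two partners. Which orbitals can meet? Partner A offers the HOMO of partner A at -6.8 eV at B3LYP-D3(BJ)/def2-SVP and the LUMO of partner A at 0.8 eV at B3LYP-D3(BJ)/def2-SVP. Partner B offers the HOMO of partner B at -6.0 eV at B3LYP-D3(BJ)/def2-SVP and the LUMO of partner B at -0.3 eV at B3LYP-D3(BJ)/def2-SVP. The two possible pairings come to a gap of 6.5 eV from the HOMO of partner A to the LUMO of partner B at B3LYP-D3(BJ)/def2-SVP and a gap of 6.7 eV from the HOMO of partner B to the LUMO of partner A at B3LYP-D3(BJ)/def2-SVP.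

What does it cost to reshape the partners? The electronic distortion energy of partner A at B3LYP-D3(BJ)/def2-SVP in the gas phase, 18.3 kcal/mol, is larger than that of partner B, 7.7 kcal/mol. At this level, both partners are more distorted at the saddle point than the forecaster pictured. That cost meets an electronic interaction energy of -15.5 kcal/mol between the two distorted partners at the transition state at B3LYP-D3(BJ)/def2-SVP in the gas phase. The 18.3 kcal/mol of electronic energy to distort partner A, the 7.7 kcal/mol of electronic energy to distort partner B and the electronic interaction energy of -15.5 kcal/mol between them add up to the barrier of 10.5 kcal/mol in electronic energy above the separated molecules at B3LYP-D3(BJ)/def2-SVP in the gas phase. The step as a whole comes with a -77.0 kcal/mol reaction energy in electronic energy between the minima at the two ends of the path at ωB97M-V/def2-TZVP//B3LYP-D3(BJ)/def2-SVP in the gas phase.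

And how high is the climb from the complex? The calculation puts it at a barrier of 21.2 kcal/mol in electronic energy above the complex of the two partners at ωB97M-V/def2-TZVP//B3LYP-D3(BJ)/def2-SVP in the gas phase. The blind forecast of 17.0 kcal/mol for the barrier in electronic energy above the complex of the two partners at ωB97M-V/def2-TZVP//B3LYP-D3(BJ)/def2-SVP in the gas phase came out 4.2 kcal/mol too low.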